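`C[c:5]1[n:6][n:1](-c2cccc(C(=O)C(F)(F)F)c2)[c:2](=O)[o:7]1>>C[C:5]#[N+:6][N-:1]c1cccc(C(=O)C(F)(F)F)c1.O=[C:2]=[O:7]`

`C[c:5]1[n:6][n:1](-c2cccc(-c3ncco3)c2)[c:2](=O)[o:7]1>>C[C:5]#[N+:6][N-:1]c1cccc(-c2ncco2)c1.O=[C:2]=[O:7]`

The pair shown is made of two reactions of a single class: each time, from left to right as drawn, a loss of carbon dioxide from a 1,3,4-oxadiazol-2(3H)-one to a nitrile imine.

The trifluoroacetyl member and the oxazol-2-yl member start from one ring system: a five-membered ring of N1, C2, O7, C5 and N6, with a carbonyl oxygen on C2, a methyl group on C5 and a benzene ring on N1. The left-hand side of each reaction holds this single neutral molecule; the right-hand side holds two molecules, carbon dioxide and a nitrile imine. Two bonds of the ring break, C5-O7 and N1-C2, and with them the ring is gone. Carbon dioxide consists of C2, O7 and the carbonyl oxygen, and C2-O7 rises to a double bond. The nitrile imine contains the chain C5, N6, N1: C5-N6, a double bond on the left-hand side, is a triple bond on the right-hand side, with a formal positive charge on N6 and a formal negative charge on N1.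

The one changed group is the substituent on the benzene ring. In the trifluoroacetyl member it is a trifluoroacetyl group, bonded through its carbonyl carbon; in the oxazol-2-yl member it is an oxazole ring, bonded through the carbon between its oxygen and its nitrogen. The group stands on no atom whose bonds change and next to none. On both sides of each reaction it sits further off, meta to N1 on the benzene ring.

Neither the kind of energy nor the medium changes: each number is an electronic reaction energy in the gas phase; a reaction energy is, for both members, the difference between the separate, relaxed molecules of the two sides, left-hand side subtracted from right-hand side; reaction energies are ranked with their signs, the more negative being the lower, and not ranked at 1.0 kcal/mol or less apart; the four numbers rest on the structures optimised at B3LYP-D3(BJ)/def2-SVP.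

The trifluoroacetyl member's reaction energy at B3LYP-D3(BJ)/def2-SVP amounts to 43.2 kcal/mol, the oxazol-2-yl member's to 43.9 kcal/mol: a difference of 0.7 kcal/mol, too close to call.

For the reaction energy at ωB97M-V/def2-TZVP the calculation returns 46.9 kcal/mol for the trifluoroacetyl member and 48.1 kcal/mol for the oxazol-2-yl member, so that the trifluoroacetyl member lies 1.2 kcal/mol lower.

The difference, the oxazol-2-yl member's reaction energy less the trifluoroacetyl member's, is itself a reaction energy: that of a formal exchange, the oxazol-2-yl member's reaction run forwards and the trifluoroacetyl member's run backwards.

Between B3LYP-D3(BJ)/def2-SVP and ωB97M-V/def2-TZVP the shifts in reaction energy are +3.7 kcal/mol for the trifluoroacetyl member, +4.2 kcal/mol for the oxazol-2-yl member; the difference was +0.7 kcal/mol and becomes +1.2 kcal/mol: a change of 0.5 kcal/mol.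

For this class the count runs over 86 pairs, which draw on 41 reactions: a reaction energy shifts by 4.2 kcal/mol in the median, a difference by 0.2 kcal/mol (sizes only); eight in ten differences change by 0.6 kcal/mol at most; a lower member can be named at B3LYP-D3(BJ)/def2-SVP in 49 pairs: at ωB97M-V/def2-TZVP the same member is lower in 49, the other in none, and the call is too close in none; this pair was itself counted for the class.

If a further pair from the class is to be judged, no correction is applied: the difference at B3LYP-D3(BJ)/def2-SVP is taken over at ωB97M-V/def2-TZVP, and eight times out of ten that misses by 0.6 kcal/mol or less; in 49 of the 49 ranked pairs the lower member stays the same; single reaction energies are shifted at least twice as much, 4.2 kcal/mol against 0.2 kcal/mol in the median; the accuracy of either level is not what these counts test.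

For this pair the rule is off by 0.5 kcal/mol, a miss within the 0.6 kcal/mol that covers eight pairs in ten; at B3LYP-D3(BJ)/def2-SVP no lower member can be named, while at ωB97M-V/def2-TZVP the trifluoroacetyl member lies lower.

How often such an estimate holds was counted on some computed cases of the class; for further cases it may hold less often.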